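`COB(OC)[C@@H]1C[C@@H:1]2[N:5]=[N:6][C@@:3]1(C)[N:8]=[N:2]2`

Two bridgehead carbons define the reactant. C3 bears a methyl group and is bonded to the ring carbon that carries the dimethoxyboryl group. C1 bears a hydrogen and is bonded to a methylene group, which leads on to that same boron-bearing carbon. Two nitrogen-nitrogen double bonds span the bridgeheads, one through N5 and N6, the other through N2 and N8. The boron group therefore stands next to C3, on a carbon that is itself outside the bonds that change. The step as drawn is `COB(OC)[C@@H]1C[C@@H:1]2[N:5]=[N:6][C@@:3]1(C)[N:8]=[N:2]2>>COB(OC)[C@@H]1C[CH:1]=[N:5][N:6]=[C:3]1C.[N:2]#[N:8]`. As drawn, from left to right, this step is a retro-Diels-Alder loss of dinitrogen from the bicyclic adduct of an azine and an alkene. C3-N8 and N2-C1 break, and N2 and N8 leave as dinitrogen. C3-N6 and C1-N5 rise to double bonds, N2-N8 rises to a triple bond, N5-N6 drops to a single bond, and a six-membered ring with two carbon-nitrogen double bonds remains.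

The saddle point and the minima on both sides were optimised at B3LYP-D3(BJ)/def2-SVP in gas phase, and each other level is a single point on those geometries. How high is the barrier at the level of the geometry, and what number does each other level give? What follows is electronic energy at B3LYP-D3(BJ)/def2-SVP in the gas phase wherever nothing else is named, with each barrier counted from the reactant at its lowest located minimum. The step has a barrier of 9.1 kcal/mol at B3LYP-D3(BJ)/def2-SVP in the gas phase, in electronic energy, above the reactant at its lowest located minimum. The first single point gives a barrier of 12.1 kcal/mol at M06-2X/6-31G(d)//B3LYP-D3(BJ)/def2-SVP in the gas phase, in electronic energy, above the reactant at its lowest located minimum. The second brings a barrier of 11.3 kcal/mol at M06-2X/6-311+G(d,p)//B3LYP-D3(BJ)/def2-SVP in the gas phase, in electronic energy, above the reactant at its lowest located minimum. The third yields a barrier of 12.0 kcal/mol at PBE0-D3(BJ)/def2-TZVP//B3LYP-D3(BJ)/def2-SVP in the gas phase, in electronic energy, above the reactant at its lowest located minimum.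

What does the whole step release at each of these levels? The geometry's own level has a -31.6 kcal/mol reaction energy at B3LYP-D3(BJ)/def2-SVP in the gas phase, in electronic energy, between the separate, relaxed molecules of the two sides. The first single point gives a -31.1 kcal/mol reaction energy at M06-2X/6-31G(d)//B3LYP-D3(BJ)/def2-SVP in the gas phase, in electronic energy, between the separate, relaxed molecules of the two sides. The second brings a -35.2 kcal/mol reaction energy at M06-2X/6-311+G(d,p)//B3LYP-D3(BJ)/def2-SVP in the gas phase, in electronic energy, between the separate, relaxed molecules of the two sides. The third yields a -27.3 kcal/mol reaction energy at PBE0-D3(BJ)/def2-TZVP//B3LYP-D3(BJ)/def2-SVP in the gas phase, in electronic energy, between the separate, relaxed molecules of the two sides.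

How far does each barrier lie from the one at the geometry's own level? Taking the levels in the same order, going from B3LYP-D3(BJ)/def2-SVP to M06-2X/6-31G(d)//B3LYP-D3(BJ)/def2-SVP, in electronic energy in the gas phase, raises the barrier, counted from the reactant at its lowest located minimum, by 3.0 kcal/mol. For the second single point, going from B3LYP-D3(BJ)/def2-SVP to M06-2X/6-311+G(d,p)//B3LYP-D3(BJ)/def2-SVP, in electronic energy in the gas phase, raises the barrier, counted from the reactant at its lowest located minimum, by 2.2 kcal/mol. For the third, going from B3LYP-D3(BJ)/def2-SVP to PBE0-D3(BJ)/def2-TZVP//B3LYP-D3(BJ)/def2-SVP, in electronic energy in the gas phase, raises the barrier, counted from the reactant at its lowest located minimum, by 2.9 kcal/mol.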